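`C[C:6](C)([CH3:1])[C@@H:7](C)[O:8]N`

Note to self: read this one off the drawing. C6 carries three methyl groups, one of them C1, and it is joined to C7. C7 carries a hydrogen, a further methyl group and O8, and O8 bears an amino group. As drawn: `C[C:6](C)([CH3:1])[C@@H:7](C)[O:8]N>>C[C:6](C)([O:8]N)[CH:7](C)[CH3:1]`. Comparing the two sides, C7-C1 and C6-O8 form, C6-C1 and C7-O8 break. So C1 and O8 trade places between C6 and C7. At the transition state the reacting atoms form a ring of four atoms.

One would expect no radical or ionic fragment to be released. The forecaster reasoned that nothing in the structures would assist this double shift. It expected the cost to be that of loosening two strong bonds at once. Some cation-like character at the carbons should temper that cost. The forecaster judged C7-O8 to be the weaker and more polar of the two breaking bonds. The methyl carbon C1 would be a poor leaving partner by comparison. C7-O8 should therefore stretch first and leave positive character on C7. That character should then pull C1 across from C6 to C7. O8 would close onto C6 only afterward. The forecaster judged the transition state to be central in this sequence. It concluded that the single saddle would connect two distinct stages.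

Now the path, from the reactant end on. Unless something else is named, an energy here is an electronic energy at B3LYP-D3(BJ)/def2-SVP in the gas phase, and a barrier is counted from the minimum at the reactant end of the path. Bond orders are Wiberg bond orders in the IAO basis. Keep an eye on C7-O8 and C6-C1 here: at 25% of the stretch of the path in which the bonds change the electronic energy at B3LYP-D3(BJ)/def2-SVP in the gas phase is 62.8 kcal/mol above the minimum at the reactant end of the path, with C7-C1 at 2.34 Å (bond order 0.06), C6-O8 at 2.43 Å (0.01), C6-C1 at 1.91 Å (0.82), C7-O8 at 2.02 Å (0.58).

Where does the transition state lie? The transition state comes at 52% of the stretch of the path in which the bonds change. The blind forecast that the transition state would be central holds: the four forming and breaking bonds have made 50% of their change in bond order at the transition state, on average: by that measure (under 40% early, over 60% late) it is central; where it lies on the way, in per cent of the stretch, is another measure.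

How high is that saddle? The climb comes out as a barrier of 99.6 kcal/mol in electronic energy above the minimum at the reactant end of the path at ωB97M-V/def2-TZVP//B3LYP-D3(BJ)/def2-SVP in the gas phase. Next to it stands a barrier of 93.7 kcal/mol in electronic energy above the minimum at the reactant end of the path at B3LYP-D3(BJ)/def2-SVP in the gas phase. The blind forecast of 57.0 kcal/mol for the barrier in electronic energy above the minimum at the reactant end of the path at B3LYP-D3(BJ)/def2-SVP in the gas phase lies 36.7 kcal/mol under the calculated value.

Do the four bonds change together or one after the other? Along the path C7-O8 changes before C7-C1, and along the path C7-O8 changes before C6-O8. On C6, along the path C6-C1 changes before C6-O8. Now the pair C7-O8 and C6-C1. The blind forecast that C7-O8 would change before C6-C1 along the path has the numbers leaning in its favour: they put C7-O8 ahead, though not by enough on every measure for a firm call. As for the shape of the path, the forecast that the path would run in two stages does not hold: the path has a single stage.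

Look next at C7-C1 and C6-O8: at 75% of the stretch of the path in which the bonds change the electronic energy at B3LYP-D3(BJ)/def2-SVP in the gas phase is 68.0 kcal/mol above the minimum at the reactant end of the path, with C7-C1 at 1.90 Å (bond order 0.82), C6-O8 at 2.04 Å (0.56), C6-C1 at 2.35 Å (0.06), C7-O8 at 2.42 Å (0.02). The point at 75% of that stretch is not the path's end: its energy stands 68.1 kcal/mol above the minimum at the product end of the path. The calculation gives a reaction energy of -0.1 kcal/mol in electronic energy between the minima at the two ends of the path at B3LYP-D3(BJ)/def2-SVP in the gas phase.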